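The frontier orbitals of the two reacting molecules open this walk through the reaction `C[O:4][C:8]Cl.C[SiH:6](C)c1c(F)c(F)c(F)c(F)c1F>>C[O:4][C@@H:8](Cl)[Si:6](C)(C)c1c(F)c(F)c(F)c(F)c1F`. Here partner A is `C[O:4][C:8]Cl`, which bears O4 and C8, and partner B is `C[SiH:6](C)c1c(F)c(F)c(F)c(F)c1F`, which bears H6 and Si6. The calculation places the HOMO of partner A at -6.6 eV at B3LYP-D3(BJ)/def2-SVP and the LUMO of partner A at -1.6 eV at B3LYP-D3(BJ)/def2-SVP. For partner B it has the HOMO of partner B at -7.2 eV at B3LYP-D3(BJ)/def2-SVP and the LUMO of partner B at -1.2 eV at B3LYP-D3(BJ)/def2-SVP. Which occupied orbital lies closer to the empty orbital of the other molecule? The gap from the HOMO of partner A to the LUMO of partner B at B3LYP-D3(BJ)/def2-SVP, 5.4 eV, and the gap from the HOMO of partner B to the LUMO of partner A at B3LYP-D3(BJ)/def2-SVP, 5.6 eV, are about the same.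

What has to happen between the drawn structures? As drawn, from left to right, this step is an insertion of a singlet carbene into the Si-H bond of a hydrosilane. On the left, C8 bears the chlorine and O4 with its methyl group, and it carries no hydrogen. Si6 bears two methyl groups, H6 and a benzene ring with five fluorine atoms. On the right, C8 holds O4, the chlorine, the former H6 and Si6. C8-Si6 and C8-H6 form, and Si6-H6 breaks.

What does the saddle point look like? The optimised structure has C8-Si6 at 2.07 Å and C8-H6 at 1.75 Å and Si6-H6 at 1.57 Å at the transition state. For scale, the path offers Si6-H6 measuring 1.49 Å at the reactant end of the path, C8-Si6 measuring 1.91 Å at the product end of the path and C8-H6 measuring 1.10 Å.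

Which atoms carry the motion across the saddle? The structure has a single imaginary frequency of 232i cm-1, and of the stretching of the three forming and breaking bonds in the imaginary mode, C8-H6 makes up 70%.

To follow the bonds themselves, a scale is needed: by bond order is meant the Wiberg bond order in the IAO basis, by charge the IAO charge, at B3LYP-D3(BJ)/def2-SVP. How far has each bond come? C8-Si6 has made 62% of its change in bond order at the transition state, and C8-H6 has made 34% of its change in bond order. For the breaking bond, Si6-H6 has made 39% of its change in bond order.

Where does this point stand between the two ends? The saddle point is central, and on average the three forming and breaking bonds stand at 45% of their change in bond order at the transition state.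

Is this one event, and in what sequence do the bonds move? The path runs in one stage, with a synchronicity of 0.81 at the transition state. Along the path C8-H6 lags behind C8-Si6, and along the path Si6-H6 lags behind C8-Si6.

Which molecule gives electrons on the way to this point? Partner B has given up 0.06 e of charge at the transition state, and partner A has taken up 0.06 e of charge at the transition state.

What does it cost to bend each molecule into this shape? Energies enter now: unless something else is named, an energy here is a free energy (harmonic, 1 atm) at ωB97M-V/def2-TZVP on geometries from B3LYP-D3(BJ)/def2-SVP in the gas phase and a barrier is counted from the complex of the two partners. The electronic distortion energy of partner A at B3LYP-D3(BJ)/def2-SVP in the gas phase, 3.7 kcal/mol, is smaller than that of partner B, 11.3 kcal/mol. Between the bent molecules, the calculation finds an electronic interaction energy of -12.1 kcal/mol between the two distorted partners at the transition state at B3LYP-D3(BJ)/def2-SVP in the gas phase.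

How high is the climb? The calculation gives a 13.3 kcal/mol barrier in free energy (harmonic, 1 atm) above the complex of the two partners at ωB97M-V/def2-TZVP//B3LYP-D3(BJ)/def2-SVP in the gas phase.

Where does the step end? It closes at `CO[C@@H](Cl)[Si](C)(C)c1c(F)c(F)c(F)c(F)c1F`, with a reaction energy that comes to -51.7 kcal/mol in free energy (harmonic, 1 atm) between the minima at the two ends of the path at ωB97M-V/def2-TZVP//B3LYP-D3(BJ)/def2-SVP in the gas phase.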